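A fluorophenyl ring and a thiophene fused to a pyridone are the aryl groups of `[Pd+:1]([c:2]1sc2[nH]c(c(c(c2c1-c1ccc(O)cc1)O)C#N)=O)(<-[OH:5][B-:4](O)([c:6]1ccc(F)cc1)O)<-[P:3](C(C)(C)C)(C(C)(C)C)C(C)(C)C>>[Pd:1]([c:6]1ccc(cc1)F)([c:2]1sc2[nH]c(c(C#N)c(c2c1-c1ccc(cc1)O)O)=O)(<-[OH:5][B:4](O)O)<-[P:3](C(C)(C)C)(C(C)(C)C)C(C)(C)C`: the first sits on B4 through C6, the second on Pd1 through C2. The drawing shows a transmetalation from boron to palladium. The fluorophenyl ring is the group that moves, and Pd1-C6 forms and C6-B4 breaks. Geometries and energies were taken from OrbMol v2, a neural network potential. At the start C6 is bound to B4 and already reaches the fourth site on Pd1. O5 is a hydroxy oxygen on B4 that gives its electrons to Pd1, and B4 holds further hydroxy groups on its other sites. The phosphine is tri-tert-butylphosphine, bound through P3. On the thiophene ring a hydroxyphenyl group sits on the carbon beside C2, and the pyridone ring carries hydroxy, cyano and carbonyl groups. The drawing puts a positive charge on Pd1 and a negative charge on B4; at the end of the arrow both aryl groups stand on Pd1, both charges are gone, and B4 remains tied to Pd1 through O5.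

How far has C6 travelled from B4 towards Pd1 at the top of the barrier? Does O5 keep its hold on Pd1 on the way there, and what becomes of the geometry at B4? What does the climb cost?

Pd1-C6 goes from 2.37 Å in the starting form to 2.15 Å at the top of the barrier and to 2.03 Å in the final form. In the starting form C6-B4 is 1.66 Å, at the top of the barrier 2.00 Å. Pd1-O5 moves from 2.13 Å in the starting form to 2.17 Å at the top of the barrier. B4-O5 measures 1.47 Å at the top of the barrier, against 1.54 Å in the starting form and 1.40 Å in the final form. The total of the angles between the oxygens at B4 is 329° in the starting form, 343° at the top of the barrier and 360° in the final form. The potential was built to copy ωB97M-V with def2-TZVPD. The angle C2-Pd1-O5 passes from 163° in the starting form to 161° at the top of the barrier and to 160° in the final form. Around Pd1, C6 faces P3 and O5 faces C2 at the top of the barrier. Gas-phase electronic energy is meant, counted from the starting form. The step takes a climb of 7.9 kcal/mol to the saddle point. The path was traced from a single starting conformer. Counted from the start, the final form is 4.6 kcal/mol lower, leaving a return barrier of 12.5 kcal/mol. This is a single step of the cycle, from a complex taken as already formed.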